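Start with what the forecaster had in front of it: the structures and the bonds that change, with no number from the calculation. You get the same view, so here is the reaction: `C=[C:8]1NC=[C:1](C)[CH2:3][O:2]1>>[O:2]=[CH2:3].C=[C:8]1NC=[C:1]1C`.

Read the left side with me. The ring has six atoms: C8, the nitrogen, a ring carbon, C1, C3 and O2, in that order around the ring. C8 carries an exocyclic methylene. C1 carries a methyl group and a double bond to the ring carbon next to the nitrogen.

What has to happen? C8-C1 forms, C3-C1 breaks and C8-O2 breaks, while C3-O2 rises to a double bond. What is left on the right side? C3 and O2 leave as formaldehyde. C8, the nitrogen, the ring carbon and C1 remain as a ring of four atoms, with the methylene and the methyl group still in their places.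

What would somebody reason from this alone? The forecaster pictured a fragmentation in which C3 and O2 would depart as a carbonyl compound. The forecaster reasoned that the four-membered ring would be very costly to close and that the step would be strongly endothermic. The forecaster concluded that the transition state should be late and should resemble the products. At that point C8-O2 should already be stretched a long way. C8-C1 should be largely developed and still clearly longer than a normal single bond. The breaking bond should come out slightly longer than the forming one. The forecaster judged that the barrier should lie in the range of concerted ring fragmentations that create small rings.

Now you can put the structures to the calculation. How high is the climb? To fix the terms, unless something else is named, an energy here is an electronic energy at ωB97M-V/def2-TZVP on geometries from B3LYP-D3(BJ)/def2-SVP in the gas phase, and a barrier is counted from the minimum at the reactant end of the path. The calculation gives a 90.8 kcal/mol barrier in electronic energy above the minimum at the reactant end of the path at ωB97M-V/def2-TZVP//B3LYP-D3(BJ)/def2-SVP in the gas phase. The blind forecast of 62.0 kcal/mol for the barrier in electronic energy above the minimum at the reactant end of the path at ωB97M-V/def2-TZVP//B3LYP-D3(BJ)/def2-SVP in the gas phase lies 28.8 kcal/mol under the calculated value. The step as a whole carries a 44.3 kcal/mol reaction energy in electronic energy between the minima at the two ends of the path at ωB97M-V/def2-TZVP//B3LYP-D3(BJ)/def2-SVP in the gas phase.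

Next, the geometry, and first the new bond. Your yardstick for it is C8-C1 at 1.49 Å at the product end of the path. The saddle point has C8-C1 at 1.62 Å at the transition state. The forecast of 2.05 Å for C8-C1 is 0.43 Å longer than the calculated value.

And the carbon-oxygen bond that breaks? Its starting value is C8-O2 at 1.36 Å at the reactant end of the path. The optimised saddle point has C8-O2 at 1.74 Å at the transition state. The forecast of 2.15 Å for C8-O2 is 0.41 Å longer than the calculated value.

That leaves the third bond on your list, which stands at C3-C1 at 1.51 Å at the reactant end of the path, then at C3-C1 at 1.56 Å at the transition state. C8-C1 at the transition state, 1.62 Å, is longer than C3-C1, 1.56 Å.

Next come the bond orders. To be clear on the terms, bond orders are Wiberg bond orders in the IAO basis and charges are IAO charges, at B3LYP-D3(BJ)/def2-SVP. At the saddle point you find a C8-C1 bond order of 0.84 at the transition state and a C3-O2 bond order of 1.06. Now set each bond against its own start and finish. C8-C1 has made 80% of its change in bond order. C8-O2 has made 52% of its change in bond order, and C3-C1 has made 9% of its change in bond order.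

What about the oxygen? It carries a charge of -0.34 e on O2 at the reactant end of the path, then a charge of -0.56 e on O2 at the transition state.

And the motion across the saddle point? The structure has a single imaginary frequency of 492i cm-1. Of the stretching of the three forming and breaking bonds in the imaginary mode, C8-O2 makes up 93%.

What sequence do the bonds keep? The path runs in one stage. Along the path C8-C1 changes before C8-O2, and along the path C8-O2 changes before C3-C1. The three forming and breaking bonds have made 47% of their change in bond order on average at the transition state.

Where, then, does the saddle point sit on the path? The blind forecast that the transition state would be late does not hold: the saddle point is central.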